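`CCC[C@@:7]1(CC)[CH2:8][C:4](=O)[O:1]1`

The bonds that have to be made and broken lie among the labelled atoms C4, C7, C8 and O1 of this reaction: `CCC[C@@:7]1(CC)[CH2:8][C:4](=O)[O:1]1>>CCC[C:7](CC)=[CH2:8].O=[C:4]=[O:1]`. The step drawn here, read from left to right, is a loss of carbon dioxide from a beta-lactone ([2+2] cycloreversion to an alkene).

The reactant, `CCC[C@@:7]1(CC)[CH2:8][C:4](=O)[O:1]1`, is a lactone with a single ring. That ring has four members: one oxygen and three carbons. Going round it, O1 is bonded to the carbonyl carbon C4, C4 to the methylene carbon C8, C8 to the quaternary carbon C7, and C7 back to O1. C4 also bears the carbonyl oxygen, which stands outside the ring and has no label of its own. It carries no carbon group beyond C8. C8 bears two hydrogens and no other group. C7 bears an ethyl group and a propyl group beside its two ring bonds, and it is a stereocentre as drawn.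

Two ring bonds have to go. C8-C4 breaks. C7-O1 breaks. These two bonds share no atom, so the ring comes apart into two pairs of atoms, and each pair stays joined by a bond that was already there. C8-C7 rises to a double bond. That pair, with the ethyl and propyl groups on C7 and the two hydrogens on C8, is the alkene `[CH2:8]=[C:7](CC)CCC`, in which C8 is a methylene end and C7 is a stereocentre no longer. O1-C4 rises to a double bond. That pair, with the unlabelled oxygen still on C4, is carbon dioxide, `O=C=O`.

No two atoms that stand apart in the reactant become bonded in the products. What is made here is two double bonds, each from a single bond of the ring. The ethyl and propyl groups keep all their bonds, and the bond from C7 to each of them stays as drawn. One molecule goes in, two come out, and neither product contains a ring.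

A bond's progress is the share made of its change in Wiberg bond order from end to end of the path; the energies, electronic, in the gas phase, at B3LYP-D3(BJ)/def2-SVP, count from the minimum at the reactant end of the path. The step has a barrier of 32.6 kcal/mol and a reaction energy of -9.5 kcal/mol. At the saddle point C8-C4 measures 1.76 Å (bond order 0.60) and C7-O1 measures 2.22 Å (bond order 0.16). 60%: so far, on the mean, the two breaking bonds have come at the saddle point; over 142 steps of the class, computed alike, the median is 59%, and the middle eight tenths run from 57% to 60%: this step lies at the upper edge of that span, within a point of its end. Cut in two at their median reaction energy, -14.7 kcal/mol, these steps stand so: the more downhill half has its saddle points at a median of 59%, the other half at 59%: within a point of each other: in this class the two halves do not part; this step is of the less downhill half. Three classes, computed alike and ordered by their median reaction energies, each with that median and, behind it, the median of how far the bonds have come at its saddle points: an addition of a singlet carbene to an alkyne (a cyclopropene forms), 45 steps: -66.8 kcal/mol, 26%; this step's class, 142 steps: -14.7 kcal/mol, 59%; a [1,7]-sigmatropic hydrogen shift, 67 steps: -3.7 kcal/mol, 49%. In 0 of every 100 steps of this step's class the bond that stands in C8-C4's place is further along at the saddle point than the one in C7-O1's, in 98 the other way round; in 2 the two are level or no call can be made; in this step C7-O1 is the further along. A next step of this step's class has 2 points to allow for around the class's median: eight of ten or more of its steps keep within that.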